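`N#C/[CH:2]=[CH:9]/[CH:5]=[CH2:8].CN(C)C(=O)[CH:1]=[CH2:6]`

The diene `[CH2:8]=[CH:5]/[CH:9]=[CH:2]/C#N` carries a cyano group on C2, one of its two end carbons, and its other end, C8, is a methylene end. The inner carbons are C9, bonded to C2, and C5, bonded to C8. The alkene partner has a methylene end, C6, and a substituted carbon, C1. In one reaction it is `[CH2:6]=[CH:1]C(=O)N(C)C`, with a dimethylcarbamoyl group on C1; in the other it is `[CH2:6]=[CH:1][N+](=O)[O-]`, with a nitro group on C1. The dimethylcarbamoyl group joins C1 through a carbonyl carbon that also bears the dimethylamino nitrogen, and the nitro group joins C1 through a nitrogen with a formal positive charge. The group that differs therefore stands directly on an atom that gains a bond. C2-C1 forms between the two substituted carbons, and C8-C6 forms between the two methylene ends. C5-C9 rises to a double bond, while C8-C5, C9-C2 and C6-C1 drop to single bonds. A ring of six carbon atoms closes.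

The forecaster reasoned that the cyano group would pull density out of the diene. It argued that the barrier would then depend largely on how strongly the group on C1 lowers the empty orbital of the alkene. The forecaster judged the nitro group to be among the strongest withdrawing groups on an alkene. It expected the nitrogen lone pair of the dimethylcarbamoyl group to blunt the pull of the carbonyl. The forecaster concluded that the nitro member would have the lower barrier, and it guessed the size of the margin.

Unless something else is named, an energy here is an electronic energy at ωB97M-V/def2-TZVP on geometries from B3LYP-D3(BJ)/def2-SVP in the gas phase, and a barrier is counted from the separated molecules. As to the order of the two members, the blind forecast that the nitro member would have the lower barrier does not hold: the barrier in electronic energy above the separated molecules at ωB97M-V/def2-TZVP//B3LYP-D3(BJ)/def2-SVP in the gas phase for the dimethylcarbamoyl member, 14.0 kcal/mol, is lower than that for the nitro member, 17.7 kcal/mol. The blind forecast of 6.0 kcal/mol for the gap by which the nitro member would lie below the other, both barriers taken in electronic energy above the separated molecules at ωB97M-V/def2-TZVP//B3LYP-D3(BJ)/def2-SVP in the gas phase, came out 9.7 kcal/mol too large. In the calculation, the barrier in electronic energy above the separated molecules at ωB97M-V/def2-TZVP//B3LYP-D3(BJ)/def2-SVP in the gas phase of the nitro member lies 3.7 kcal/mol above that of the dimethylcarbamoyl member.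

Each transition state has a ring of six reacting atoms, endo in both members, and in the dimethylcarbamoyl member the amide carbonyl group is s-cis to the reacting C6-C1 double bond. By bond order is meant the Wiberg bond order in the IAO basis, at B3LYP-D3(BJ)/def2-SVP. The group that differs stands on C1. The bond to ask about next is C2-C1, and then C8-C6 at the methylene end of the alkene. At the transition state of the dimethylcarbamoyl member, C2-C1 is less advanced than C8-C6, and at the transition state of the nitro member, C8-C6 is further along than C2-C1. Set side by side, the two members are about the same in the mean share of their change in bond order that the two forming bonds have made, the share of its change in bond order that C8-C6 has made, the share of its change in bond order that C2-C1 has made and the synchronicity, all at the transition state. On the position along the path, the transition state is early in both members.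

The step ends in the rings `CN(C)C(=O)[C@H]1CCC=C[C@H]1C#N` and `N#C[C@H]1C=CCC[C@H]1[N+](=O)[O-]`. For the change from start to finish, the reaction energy in electronic energy between the separate, relaxed molecules of the two sides at ωB97M-V/def2-TZVP//B3LYP-D3(BJ)/def2-SVP in the gas phase for the nitro member, -44.8 kcal/mol, is lower than that for the dimethylcarbamoyl member, -42.8 kcal/mol. A final comparison concerns the method of the geometries themselves: the barrier in electronic energy above the separated molecules at B3LYP-D3(BJ)/def2-SVP in the gas phase for the nitro member, 10.0 kcal/mol, is higher than that for the dimethylcarbamoyl member, 6.3 kcal/mol.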